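`O[C@H]1[C@@H]2[C@H]3C(C)(CCC[C@@]3(c3[c:7]c(OC[CH:8]=[CH2:5])c(cc31)C(C)C)C(O2)=O)C`

C8-C7 is the one bond to make and no drawn bond breaks, reading `O[C@H]1[C@@H]2[C@H]3C(C)(CCC[C@@]3(c3[c:7]c(OC[CH:8]=[CH2:5])c(cc31)C(C)C)C(O2)=O)C>>c12c(cc(c3OC[C@H:8]([c:7]23)[CH2:5])C(C)C)[C@@H](O)[C@@H]2[C@@H]3[C@@]1(CCCC3(C)C)C(O2)=O` from left to right. C5-C8, double in the reactant, falls to a single bond in the product. In kind, the step is a five-membered ring closure by an aryl radical onto an allyl group.

Now the neighbours. C7 is the bare radical carbon of the arene and carries no hydrogen. One of its ring neighbours bears the ether oxygen, with the isopropyl group on the next ring carbon; the other bears the quaternary carbon of the polycycle. C8 is the inner alkene carbon, tied to that oxygen through a methylene, and C5 is the terminal methylene. In the product C8 is a ring carbon carrying C5, and the radical is drawn on C5.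

Open questions for the transition state: how close are C8 and C7 there? And does C5-C8 look like the double bond of the reactant or the single bond of the product?

Here the calculation finds C8-C7 at 2.27 Å at the saddle and C8-C7 measuring 1.53 Å at the product end. Beside that stand C5-C8 measuring 1.32 Å at the start of the path, C5-C8 measuring 1.35 Å at the transition state and C5-C8 measuring 1.49 Å at the path's end.

What is the barrier, and where does the step land? For the energies: barriers start from the path's first minimum, in gas-phase free energy (298 K and 1 atm, Grimme's treatment of low modes). Behind both energies and geometries stands OrbMol v2 (a neural network potential). The ring closure costs a 4.0 kcal/mol barrier. The balance of the step is a -28.1 kcal/mol reaction energy from the first minimum to the last. The path began from one starting conformer. The potential aims to copy ωB97M-V with def2-TZVPD.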